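Notes to self on the acyl shift in `C=C=CC(C)(C)C(C)=O`, which gives `C=C(C=C(C)C)C(C)=O`.

What sits where, read off the labelled reactant `C=[C:3]=[CH:2][C:4](C)(C)[C:1](C)=O`. C1 is the carbonyl carbon of an acetyl group: it carries a methyl group and the oxygen. C4 is a quaternary carbon with two methyl groups, bonded to C1 on one side and to C2 on the other. C2 bears one hydrogen and is an outer carbon of the allene. C3 is the central allene carbon, and beyond it comes a terminal methylene end. In the product `C=[C:3]([C:1](C)=O)[CH:2]=[C:4](C)C` the acetyl group sits on C3, the methylene end is unchanged, and C4 keeps its two methyl groups.

Bond bookkeeping: C1-C4 breaks and C1-C3 forms. C3-C2 drops to a single bond. C4-C2 rises to a double bond. The reacting atoms C1, C4, C2 and C3 make a ring of four atoms at the saddle point.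

What would one expect from the drawings alone? The forecaster reasoned that the bond from the acyl carbon to the fully substituted carbon should be a weakened one. It reasoned that the unsaturated fragment left behind could spread out whatever electron deficiency or radical character develops. The forecaster thought the carbonyl could support partial bonding of C1 to two carbons at once. The forecaster concluded that these features should keep the cost below that of a plain alkyl shift, but that a carbon-carbon single bond would be given up while the new one is incomplete. The forecaster judged the product to be strongly favoured, since an allene would turn into a diene conjugated with the carbonyl. The forecaster inferred that the transition state should therefore be early, and that the new bond would still be long there. It expected the breaking bond to be stretched further in fractional terms, and it guessed that this bond would be the one further along.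

Now the geometry of the saddle point. For the two distances the calculation gives this: C1-C3 at the transition state, 1.84 Å, is shorter than C1-C4, 2.05 Å. On the breaking bond: the blind forecast of 2.20 Å for C1-C4 at the transition state was 0.15 Å too long, which counts as a hit. On the forming bond: the forecast of 2.35 Å for C1-C3 was 0.51 Å too long.

How far has each bond come? One convention before that: by bond order is meant the Wiberg bond order in the IAO basis, by charge the IAO charge, at B3LYP-D3(BJ)/def2-SVP on the data set's geometries. The calculation gives a bond order of 0.43 for C1-C4 at the transition state and a bond order of 0.54 for C1-C3. As shares of the change: C1-C4 has made 54% of its change in bond order, and C1-C3 has made 55% of its change in bond order. On the two changing bonds: the blind forecast that C1-C4 would be further along than C1-C3 at the transition state stays open: the calculation does not settle it. The two flanking bonds of the ring show a bond order of 1.65 for C3-C2 at the transition state and a bond order of 1.19 for C4-C2. On where the saddle point stands between the two sides: this is a central transition state.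

Does charge build up on the shifting carbon or on its partners? The calculation gives a charge of 0.31 e on C1 at the transition state, next to a charge of -0.01 e on C3 and a charge of 0.04 e on C4.

Now the energies, with the convention up front: what follows is electronic energy at B3LYP-D3/TZVP in the gas phase wherever nothing else is named, with each barrier counted from the reactant as the data set optimised it on its own. The energies are the RGD1 data set's own, at B3LYP-D3/TZVP; the set assigned the saddle point to this reaction with a trained classifier and reports no path followed from it at a DFT level; bond orders and charges are ours, at B3LYP-D3(BJ)/def2-SVP on the data set's geometries. The data set lists this step in the opposite direction: the side told here as the reactant is the one that it lists as the product, and the barrier told here is counted from the data set's own energies of the saddle point and of that side.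

How high is the barrier? The calculation gives a 65.0 kcal/mol barrier in electronic energy at B3LYP-D3/TZVP in the gas phase (above the reactant as the data set optimised it on its own). On that number: the blind forecast of 33.0 kcal/mol for the barrier in electronic energy at B3LYP-D3/TZVP in the gas phase (above the reactant as the data set optimised it on its own) was 32.0 kcal/mol too low. Comparing the two sides, the calculation gives a -14.4 kcal/mol reaction energy in electronic energy at B3LYP-D3/TZVP in the gas phase (between the molecules of the two sides, each as the data set optimised it on its own). For the way back it gives a 79.4 kcal/mol reverse barrier in electronic energy at B3LYP-D3/TZVP in the gas phase (above the product as the data set optimised it on its own).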